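`C/[N:5]=[C:7](\C(F)(F)F)[O:6][c:9]1ccc(Cl)cc1`

Bonds to make and break: C9-N5 and C9-O6, in this reaction as drawn: `C/[N:5]=[C:7](\C(F)(F)F)[O:6][c:9]1ccc(Cl)cc1>>C[N:5]([C:7](C(F)(F)F)=[O:6])[c:9]1ccc(Cl)cc1`. As drawn, from left to right, this step is a Chapman rearrangement.

Notes on the reactant. It is one neutral molecule, an aryl imidate. Its carbon C7 carries three things: the trifluoromethyl group, O6 by a single bond and N5 by a double bond. N5 bears a methyl group beside that double bond and has no other substituent. O6 is the bridge out to the aryl ring: it is bonded to C7 on one side and to C9 on the other. C9 is the ring carbon para to the chlorine, and apart from O6 it has only its two ring neighbours. As drawn, the methyl group on N5 and the trifluoromethyl group on C7 stand on the same side of the C7-N5 double bond, which puts O6 opposite the methyl group.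

Now the changes, all four in the same step. C9-N5 forms. C9-O6 breaks. O6-C7 rises to a double bond, and C7-N5 drops to a single bond. Nothing else changes: the methyl group, the trifluoromethyl group, the chlorine and the other ring atoms keep their bonds, no hydrogen shifts, and no atom leaves, so reactant and product are isomers.

The product is a neutral tertiary amide: new are the carbonyl at C7 and the aryl group on N5, which now bears the methyl group, C7 and C9.

Gas phase, electronic energies, barriers from the reactant at its lowest located minimum; the geometries come from B3LYP-D3(BJ)/def2-SVP. 47.8 kcal/mol at M06-2X/def2-TZVP, 43.8 kcal/mol at ωB97M-V/def2-TZVP: this step's barrier moves by -4.0 kcal/mol between the two. The class's own record, 102 steps computed alike: a median move of -3.0 kcal/mol, eight of ten from -3.7 kcal/mol to -2.7 kcal/mol: this step lies under the lower end of that span. In eight of ten or more of these steps the class's median, added to the barrier at M06-2X/def2-TZVP, gave the barrier at ωB97M-V/def2-TZVP to within 0.7 kcal/mol: on a next step of the class computed alike allow for that much. This step's own sum, 44.8 kcal/mol, misses its barrier at ωB97M-V/def2-TZVP by 1.0 kcal/mol: more than the allowance.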